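`[H]/N=[CH:3]/[C@@H:1](N)[CH2:6]C`

Four atoms form the ring at the transition state: C1, C3, H6 and C6. The reaction as drawn is `[H]/N=[CH:3]/[C@@H:1](N)[CH2:6]C>>C/[CH:6]=[CH:1]/N.N=[CH2:3]`. In the reactant, C3 is the imine carbon, doubly bonded to a nitrogen. It is joined to C1, which also carries an amino group, one hydrogen and an ethyl group attached through C6. H6 is one of the two hydrogens on C6.

The right-hand side of the arrow holds two molecules. One keeps C1 with its amino group and C6 with its methyl group, and these two carbons are now joined by a double bond. The other keeps C3 with its nitrogen, and C3 now carries the former H6. Reading across the arrow, C3-H6 forms, C6-H6 breaks, C1-C3 breaks and C1-C6 rises to a double bond. One bond forms and two break, and H6 passes from C6 to C3. What stays open is where the transition state lies on the path and in what order these bonds change.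

For all that comes next, energies are given in electronic energy at B3LYP-D3(BJ)/def2-SVP in the gas phase, unless something else is named, and a barrier is counted from the minimum at the reactant end of the path. As for the bonds, bond orders are Wiberg bond orders in the IAO basis.

Take H6 with its two carbons, C3 and C6, and also the bond C1-C3. At 5% of the stretch of the path in which the bonds change the electronic energy at B3LYP-D3(BJ)/def2-SVP in the gas phase is 31.4 kcal/mol above the minimum at the reactant end of the path, with C3-H6 at 1.77 Å (bond order 0.07), C6-H6 at 1.12 Å (0.87), C1-C3 at 1.58 Å (0.93).

Where on the path does the transition state lie? The transition state lies at 43% of the stretch of the path in which the bonds change, and judged by how far the bond changes have come, the transition state is late.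

How high does the path go? The calculation gives a barrier in electronic energy above the minimum at the reactant end of the path at B3LYP-D3(BJ)/def2-SVP in the gas phase that comes to 81.8 kcal/mol, and beside it stands a barrier in electronic energy above the minimum at the reactant end of the path at ωB97M-V/def2-TZVP//B3LYP-D3(BJ)/def2-SVP in the gas phase that comes to 86.7 kcal/mol.

Which has come further at the transition state, C3-H6 or C1-C3? At the transition state, C3-H6 is further along than C1-C3.

Do the bonds change together or one after the other? Along the path C1-C3 lags behind C3-H6, and along the path C1-C3 lags behind C6-H6. C3-H6 is half changed at 31% of the stretch of the path in which the bonds change, C6-H6 is half changed at 30% of that stretch, and C1-C3 is half changed at 61% of that stretch. The path runs in one stage.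

Past the transition state, the bonds to read are again C3-H6, C6-H6 and C1-C3. At 52% of the stretch of the path in which the bonds change the electronic energy at B3LYP-D3(BJ)/def2-SVP in the gas phase is 79.6 kcal/mol above the minimum at the reactant end of the path, with C3-H6 at 1.15 Å (bond order 0.82), C6-H6 at 1.87 Å (0.10), C1-C3 at 1.75 Å (0.61).

The point at 52% of that stretch is not the path's end: its energy stands 61.6 kcal/mol above the minimum at the product end of the path. The step carries a reaction energy of 18.0 kcal/mol in electronic energy between the minima at the two ends of the path at B3LYP-D3(BJ)/def2-SVP in the gas phase.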